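The forecaster saw the two drawn structures, the list of bonds that change, the level of theory and the medium; no energy, length or bond order from the calculation was available to it. The reactant `C/[CH:2]=[CH:6]/[CH2:8][CH2:1]/[CH:9]=[CH:4]/C1OCCO1` is an open chain of two alkene units joined through the methylene carbons C8 and C1. C2 bears a methyl group, and C4 bears a dioxolane ring of five atoms as drawn. In the product `C[C@@H:2]([CH:6]=[CH2:8])[C@@H:4](C1OCCO1)[CH:9]=[CH2:1]` C2 and C4 are neighbours, each a saturated carbon carrying a vinyl group. Reading one structure against the other, C2-C4 forms and C8-C1 breaks. C6-C8 rises to a double bond, as does C1-C9. C2-C6 drops to a single bond, and so does C9-C4. The reacting atoms make up a ring of six atoms at the saddle point, in the chair shape.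

The forecaster reasoned that both ends of the new bond carry a substituent while both ends of the old bond are plain methylene groups. It reasoned that substitution at the joining ends should keep them apart, so that the old bond would be further toward breaking than the new one toward forming. From this the forming distance was expected to be the longer of the two and the breaking distance the shorter. For the energy, the forecaster argued that internal alkenes should be more stable than the terminal alkenes of the product, so that the step would cost energy. It reasoned that this cost should be added to an ordinary barrier for a rearrangement of this type, and that the substituents would offer no conjugative help to the six-carbon array. The forecaster judged the energy cost too small to shift the saddle point, and it expected the bond changes to stay balanced, so that the transition state would be central.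

The geometry comes first. For the new bond, the optimised saddle point has a C2-C4 distance of 2.12 Å at the transition state, against a C2-C4 distance of 1.56 Å at the product end of the path. The blind forecast of 2.15 Å for C2-C4 at the transition state came out 0.03 Å too long, which counts as a hit. The old bond starts from a C8-C1 distance of 1.56 Å at the reactant end of the path and stands at the saddle point with a C8-C1 distance of 2.16 Å at the transition state. On this second length, the forecast of 1.92 Å for C8-C1 came out 0.24 Å too short.

How the bonding is shared out needs a definition: charges are IAO charges and bond orders are Wiberg bond orders in the IAO basis, at B3LYP-D3(BJ)/def2-SVP. By this count C2-C4 has covered 47% of the way to its product bond order at the transition state, and C8-C1 has covered 58% of the way to its product bond order. Over the pair, the two forming and breaking bonds have made 53% of their change in bond order on average. As to where the saddle point lies on the path, the blind forecast that the transition state would be central holds: this is a central transition state.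

The height of the saddle point remains. For the energies, the level is PBE0-D3(BJ)/def2-TZVP//B3LYP-D3(BJ)/def2-SVP in the gas phase and the energies are given in electronic energy, unless something else is named; a barrier is counted from the minimum at the reactant end of the path. The calculation finds a barrier of 37.4 kcal/mol in electronic energy above the minimum at the reactant end of the path at PBE0-D3(BJ)/def2-TZVP//B3LYP-D3(BJ)/def2-SVP in the gas phase. The blind forecast of 36.0 kcal/mol for the barrier in electronic energy above the minimum at the reactant end of the path at PBE0-D3(BJ)/def2-TZVP//B3LYP-D3(BJ)/def2-SVP in the gas phase came out 1.4 kcal/mol too low, which counts as a hit.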